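The structures as drawn are `C/[N:9]=[CH:4]/[CH:2]=[CH:8]\[O:1][C:5](=O)N1CCCC1>>C[N:9](/[CH:4]=[CH:2]\[CH:8]=[O:1])[C:5](=O)N1CCCC1`: a methyl group sits on N9, and a carbonyl carbon, C5, sits on O1 and carries the nitrogen of a pyrrolidine ring. The step drawn here, read from left to right, is a 1,5-shift of an acyl group from oxygen to nitrogen. The reactant is one neutral molecule with an open chain of five atoms: O1, C8, C2, C4 and N9, in that order. N9 has a double bond to C4, C4 a single bond to C2, C2 a double bond to C8, and C8 a single bond to O1. Each of the three carbons C4, C2 and C8 carries one hydrogen and no other group. The C2-C8 double bond is drawn cis, with C4 and O1 on the same side. At the oxygen end of the chain, C5 is the carbonyl carbon of a carbamate, with three partners: O1, a carbonyl oxygen and the pyrrolidine nitrogen. The pyrrolidine is a saturated ring of five atoms, one of them nitrogen, and it stands unchanged in both molecules. At the nitrogen end, N9 has the methyl group and C4 as its partners. In this step N9-C5 forms and O1-C5 breaks. Along the chain, C4-C2 rises to a double bond, C8-O1 rises to a double bond, N9-C4 drops to a single bond and C2-C8 drops to a single bond. In the product, N9 bears the methyl group, C4 and C5, and C5 is now a urea carbon. O1 is now an aldehyde oxygen on C8. The C4-C2 double bond of the product is drawn cis, with N9 and C8 on the same side. In this class one molecule passes through the saddle point; level, geometries and harmonic frequencies: B3LYP-D3(BJ)/def2-SVP; an ideal gas, 298.15 K, 1 atm; barriers count from the reactant at its lowest located minimum. Added here are the changes in zero-point energy and thermal enthalpy and the entropy term, which is minus the temperature times the change in entropy. In electronic energy 19.6 kcal/mol, in free energy 20.6 kcal/mol: this reaction's correction comes to +1.0 kcal/mol. One molecule keeps its translation and nearly all its rotation: the entropy term alone comes to +2.3 kcal/mol. Four in five of 96 counted reactions of the class show a correction from +1.2 kcal/mol to +2.5 kcal/mol, median +2.0 kcal/mol; here it lies under that range. A margin of 0.8 kcal/mol around the electronic barrier plus 2.0 kcal/mol took in at least four in five of these reactions: keep it for a further reaction. Here: 21.6 kcal/mol by the sum, 20.6 kcal/mol by the calculation: 1.0 kcal/mol apart, outside the margin.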